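`C[C@@H:6]1[C:7](=O)[CH:1]=[C:9]1C1CC1`

C7-C6 has to break in `C[C@@H:6]1[C:7](=O)[CH:1]=[C:9]1C1CC1>>C/[CH:6]=[C:9](\C1CC1)[CH:1]=[C:7]=O`, and the drawing shows no new bond to make between atoms that stand apart. The remaining changes lie among bonds already there: C7-C1 rises to a double bond, C9-C6 rises to a double bond, and C1-C9 drops to a single bond. As drawn, from left to right, this step is an electrocyclic ring opening of a cyclobutenone to a vinylketene. The four-membered ring of the reactant carries a methyl group on C6, a cyclopropyl group on C9 and the carbonyl group at C7. In the product, C6 keeps its methyl group and its hydrogen, C9 keeps the cyclopropyl group, and C7 is doubly bonded to both C1 and its oxygen.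

What has to be known before any barrier for this step is quoted? To begin with, where the structures come from: the saddle point and the minima on both sides were optimised at B3LYP-D3(BJ)/def2-SVP, and every other level here is a single point on those structures. Then a sceptic's questions follow. What does a change of level do to the barrier, and in which direction? And what happens to the reaction energy at the same levels?

Unless something else is named, an energy here is an electronic energy at B3LYP-D3(BJ)/def2-SVP in the gas phase, and a barrier is counted from the reactant at its lowest located minimum.

Begin with the level that keeps the functional and the basis set: from B3LYP-D3(BJ)/def2-SVP to B3LYP/def2-SVP//B3LYP-D3(BJ)/def2-SVP the barrier, counted from the reactant at its lowest located minimum, moves by 0.0 kcal/mol, which counts as about the same; both barriers are in electronic energy in the gas phase. What about a change of functional and basis set at once? Here, with B3LYP-D3(BJ)/def2-SVP as the reference, PBE0-D3(BJ)/def2-TZVP//B3LYP-D3(BJ)/def2-SVP gives a barrier, counted from the reactant at its lowest located minimum, that is 1.2 kcal/mol higher, in electronic energy in the gas phase.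

Which barriers stand behind those two shifts? The reference level gives a barrier of 25.4 kcal/mol at B3LYP-D3(BJ)/def2-SVP in the gas phase, in electronic energy, above the reactant at its lowest located minimum. Next comes a barrier of 25.4 kcal/mol at B3LYP/def2-SVP//B3LYP-D3(BJ)/def2-SVP in the gas phase, in electronic energy, above the reactant at its lowest located minimum. The third level gives a barrier of 26.6 kcal/mol at PBE0-D3(BJ)/def2-TZVP//B3LYP-D3(BJ)/def2-SVP in the gas phase, in electronic energy, above the reactant at its lowest located minimum.

One question remains open: what separates the two ends of the path, the ring and the open chain? The reference level gives a 0.8 kcal/mol reaction energy at B3LYP-D3(BJ)/def2-SVP in the gas phase, in electronic energy, between the reactant and the product, each at its lowest located minimum. Next comes a 1.4 kcal/mol reaction energy at B3LYP/def2-SVP//B3LYP-D3(BJ)/def2-SVP in the gas phase, in electronic energy, between the reactant and the product, each at its lowest located minimum. The third level gives a 3.7 kcal/mol reaction energy at PBE0-D3(BJ)/def2-TZVP//B3LYP-D3(BJ)/def2-SVP in the gas phase, in electronic energy, between the reactant and the product, each at its lowest located minimum.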